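The forecaster in this case could see the drawn structures of both reactants and the bonds that change; it could see no energy and no distance from the calculation. The step as drawn is `CC(C)(C)O[C@@:3](Oc1ccccc1)([N@@H+:10]1CC[C@@H](Sc2nn[nH]n2)C[C@@H]1C(=O)O)[O-:6].[nH:4]1[c:5](cccc1)=[O:8]>>CC(C)(C)O[C@:3](Oc1ccccc1)([OH:6])[N:10]1CC[C@@H](Sc2n[nH]nn2)C[C@@H]1C(O)=O.[OH:8][c:5]1[n:4]cccc1`. The step is a proton relay via 2-pyridone that turns a zwitterionic tetrahedral adduct into the neutral one. In the substrate, C3 is bonded to N10 and to three oxygen atoms: the oxygen of a tert-butoxy group, the oxygen of a phenoxy group, and O6, which bears a formal negative charge. N10 lies in a six-membered ring and bears H10 and a formal positive charge. That ring carries a carboxylic acid group on the carbon next to N10 and, on another ring carbon, a sulfur atom linked to a ring of four nitrogens and one carbon. The pyridone carries H4 on N4 and has O8 doubly bonded to C5. Between the two drawn sides, O6-H4 and H10-O8 form, while N10-H10 and N4-H4 break. In the products, O6 and N10 carry no formal charge, O8 carries the former H10, and N4 carries no hydrogen. Two things can be asked of these structures: the height of the barrier and the lengths of N4-H4 and N10-H10 at the saddle.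

The forecaster reasoned that the separated charges would make the reactant side very unfavourable. It judged that O6 should be a strong base and that N10 should be an unusually acidic site because of the three oxygens on C3. Neutralising the charges should make the step strongly downhill, the forecaster argued. The forecaster thought that the reactant minimum would survive only through the need to coordinate the two proton motions and to reorganise the pyridone slightly. It reasoned that O6 would be the strongest base present and that N4-H4 would therefore stretch the more. The forecaster expected N4-H4 to be well stretched at the transition state. It expected N10-H10 to be less extended, though clearly longer than a normal ammonium bond. It thought that a strong contact with O8 would weaken that bond.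

Energies and geometries come from OrbMol v2, which is a neural network potential. Gas-phase electronic energy is meant, measured from the starting minimum, save where noted; in that minimum the molecules form a single complex. The energy balance of the step is a -1.3 kcal/mol reaction energy, between the two end minima, where the products remain together as one complex. At this level, and between these minima, the step is less downhill than the forecaster expected. For the climb, the computation finds a barrier of 6.6 kcal/mol. The blind guess of 3.0 kcal/mol for the barrier lies 3.6 kcal/mol under the calculated value. The path was followed from a single initial conformer.

The bond orders are Wiberg's, by GFN2-xTB. The neighbouring carbon-oxygen bonds show a bond order of 1.12 for C3-O6 in the transition structure and a bond order of 1.36 for O8-C5. The proton H4 is described by a bond order of 0.34 for N4-H4 and a bond order of 0.53 for O6-H4. On the side of O6, the structures have an O6-H4 separation of 1.14 Å in the transition structure and an O6-H4 distance of 1.00 Å in the path's last minimum. On the side of N4, they have N4-H4 measuring 1.04 Å at the reactant end of the path and an N4-H4 distance of 1.37 Å in the transition state. The guess of 1.35 Å for N4-H4 is 0.02 Å shorter than the calculated value.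

The proton H10 is described by a bond order of 0.64 for N10-H10 and a bond order of 0.24 for H10-O8. H10-O8 at the transition state, 1.43 Å, is longer than O6-H4, 1.14 Å. The hydroxyl group of the product has H10-O8 at 0.99 Å at the product end. The ammonium nitrogen N10 shows N10-H10 measuring 1.05 Å at the reactant end and an N10-H10 distance of 1.13 Å at the saddle point. The guess of 1.20 Å for N10-H10 is 0.07 Å longer than the calculated value. The potential aims to copy ωB97M-V with def2-TZVPD. The energy of the saddle point was lowered by three tenths of a kcal/mol, to match DFT on related steps.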